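The rings come first in answer to your question of what moves in this molecule and at what cost. In `[CH2:6]1[CH2:7][CH2:3][C@H:4]([CH2:2][C@H:1]1[NH:5]C(Nc1cc(ccc1)C(C)=O)=O)[CH2:8]N1CCC(CC1)Cc1ccc(cc1)F` a benzene ring carrying an acetyl group is joined through a urea to a cyclohexane ring, with N5 of the urea bonded to C1. From C4 of the cyclohexane, the methylene C8 leads to the nitrogen of a piperidine ring, and the carbon opposite that nitrogen carries a benzyl group with fluorine at the para position of its benzene ring. What happens here is a cyclohexane ring moving out of its chair. The atoms that fold are C1-C6-C7-C3-C4-C2, and the bond from C2 back to C1 closes the loop. A neural network potential named OrbMol v2 produced both geometries and energies. Both substituents sit on the folding ring, with the methylene C2 between their carbons, while C3, C6 and C7 carry hydrogens alone. The wedge marks at C1 and C4 fix which face of the ring each substituent takes, yet the drawing leaves the ring's shape open. Which way do the urea and the piperidine arm point in the chair? In the chair, N5 on C1 is axial and C8 on C4 is axial. Is this the lower of the ring's chairs? Whether this chair is the lower of the two was not computed. And what shape does the ring reach at the end of the motion? The two minima are a chair and a twist-boat. The potential was built to copy ωB97M-V in def2-TZVPD. How far does the ring's pucker change along the way? The ring's puckering amplitude moves from 0.54 Å through 0.54 Å in the transition structure to 0.74 Å. The zero is the first minimum, with gas-phase electronic energy. Leaving the chair costs a 10.6 kcal/mol barrier. The barrier comes from a single initial conformer. The second minimum sits 4.8 kcal/mol above the first. The twist-boat faces a barrier of 5.8 kcal/mol for the way back. This is the first leg of a ring inversion; the way on to the other chair was not computed.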